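Let us start with the bonds that have to change, and for that you need the step written out: `N#Cc1ccc([C:3]2=[CH:1][CH2:6][S:7](=O)(=O)[CH2:8]2)cc1>>N#Cc1ccc([C:3]([CH:1]=[CH2:6])=[CH2:8])cc1.O=[S:7]=O`. Which bonds have to go? C6-S7 breaks, and C8-S7 breaks. What has to be made? C6-C1 rises to a double bond and C3-C8 rises to a double bond, while C1-C3 drops to a single bond. As drawn, from left to right, this step is a cheletropic loss of sulfur dioxide from a 3-sulfolene to a diene.

Now read the molecules one at a time, and you will see what those labels stand for. The reactant is a five-membered ring of four carbons and one sulfur. Walk round it with me: S7 is bonded to C6 and to C8, C6 is bonded to C1, C1 is bonded to C3, and C3 is bonded to C8, which closes the circuit at S7.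

What does the sulfur carry? S7 bears two oxygens, each by a double bond, and that sulfonyl group lies between the two methylene carbons. C6 and C8 have two hydrogens each. What about the other two carbons? C1 has one hydrogen and C3 has none. Besides C1 and C8, C3 bears an aryl group: a benzene ring with a cyano group in the para position. You should note where that group stands. It is on C3, at one end of the ring's double bond, and C8 is the methylene carbon directly attached to C3. C6, the other methylene carbon, is attached to C1, the hydrogen-bearing end of that double bond. Neither the benzene ring nor the cyano group has a bond among those that change.

What comes out at the other end? Two molecules do. One is the diene, a chain of four carbons in the order C8, C3, C1, C6, with a methylene end at each terminus and the aryl group on the inner carbon C3. Those four carbons keep the connections they had in the ring, and no bond forms between atoms that were apart. The other product is sulfur dioxide, which is S7 with the two oxygens it carried in the reactant.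

Energies are electronic, at B3LYP-D3(BJ)/def2-SVP in the gas phase, counted from the minimum at the reactant end of the path; how far a bond has come means the share made of its change in Wiberg bond order between the path's two ends. 19.6 kcal/mol up to the saddle point, +1.2 kcal/mol from end to end of the path. At the saddle point C6-S7 measures 2.47 Å (bond order 0.28) and C8-S7 measures 2.14 Å (bond order 0.45). 52%: so far, on the mean, the two breaking bonds have come at the saddle point; over 408 steps of the class, computed alike, the median is 54%, and the middle eight tenths run from 50% to 58%: this step lies inside that span. Of these steps the half with a reaction energy of +1.1 kcal/mol or under has its saddle points at a median of 54%, the other half at 55%: within a point of each other: in this class the two halves do not part; this step is of the half with the higher reaction energies. Beside two other classes computed alike, from the most downhill on, each with its median reaction energy and the median of how far the bonds have come at its saddle points: 118 steps of the kind a 1,3-dipolar cycloaddition of a nitrile oxide to an alkyne: -76.2 kcal/mol, 18%; 342 steps of the kind a [2+2] cycloaddition of a ketene with a carbonyl compound to a beta-lactone: -30.7 kcal/mol, 34%; this step's own class, 408 steps: +1.1 kcal/mol, 54%. Within 4 points of the median of this step's class: there lie eight of ten or more of its steps, and so much a next step of the class has to allow for. On the same geometries the more reliable ωB97M-V/def2-TZVP gives this step a barrier of 33.5 kcal/mol. For steps of this kind ωB97M-V/def2-TZVP puts the reaction energy about 13 kcal/mol higher than B3LYP-D3(BJ)/def2-SVP does, which would make it about +14 kcal/mol for this step. At ωB97M-V/def2-TZVP the median reaction energy for this step's class would be about +14 kcal/mol in place of +1.1 kcal/mol.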